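To the forecaster the first thought was that a flat five-membered ring would have to give up its delocalised bonding to make a bent, two-ring isomer. The starting material is `Cc1ncc(O)[nH]1`, with labels `C[c:1]1[nH][c:2](O)[cH:5][n:9]1`. C1 carries the methyl group, C2 carries the hydroxyl group, and the two carbons sit on either side of the ring nitrogen that bears a hydrogen. In the product, `C[C:1]12[N:9]=[CH:5][C:2]1(O)N2`, C2-C1 forms as a new bond across that nitrogen. This gives a three-membered ring of C1, C2 and that nitrogen, sharing the C2-C1 edge with a four-membered ring of C1, C2, C5 and N9. In the drawing no bond breaks. C2-C5 drops to a single bond, C5-N9 rises to a double bond, and C1-N9 drops to a single bond.

The forecaster reasoned that the methyl and hydroxyl groups would help only slightly at the two carbons that become bridgeheads. It thought that neither group could pay for what the ring gives up. The forecaster expected the product to lie high above the starting ring, and it expected the barrier to sit somewhat above that again. It argued that the orbital topology of such a closure should demand extra distortion before the new bond could lock in. On the look of the saddle point, the forecaster assumed that the ring would already be puckered there and that the new bond would be substantially made, so it guessed a late transition state. From that picture it guessed a length for the forming bond between the separation across the flat ring and the bond of the bicyclic product.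

Now to what the calculation gives, geometry before energy. On the course of the reaction, the path runs in one stage, and the saddle point carries a single imaginary frequency of 461i cm-1. The reacting atoms C1 and C2 there form a ring of three atoms with the bridging nitrogen. The calculation places C2-C1 at 1.90 Å at the transition state, and the closed bicycle has C2-C1 at 1.46 Å at the product end of the path.

How far has the bonding moved at that point? A word on the measures used: the bond orders are of Wiberg's kind, in the IAO basis and the charges are IAO charges, at B3LYP-D3(BJ)/def2-SVP. The calculation gives C2-C1 with a bond order of 0.32 at the transition state, and C2-C1 has made 28% of its change in bond order. Around the four-membered ring in the making it finds C2-C5 with a bond order of 1.28, C5-N9 with a bond order of 1.41 and C1-N9 with a bond order of 1.09. The charges on the two carbons that join are also worth a look. The starting ring has C2 with a charge of 0.24 e at the reactant end of the path and C1 with a charge of 0.19 e. The saddle point shows C2 with a charge of 0.09 e at the transition state and C1 with a charge of 0.42 e.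

What does the closure cost? The convention comes in here: unless something else is named, an energy here is an electronic energy at ωB97M-V/def2-TZVP on geometries from B3LYP-D3(BJ)/def2-SVP in the gas phase, and a barrier is counted from the minimum at the reactant end of the path. For the climb itself, the calculation gives a barrier of 102.6 kcal/mol in electronic energy above the minimum at the reactant end of the path at ωB97M-V/def2-TZVP//B3LYP-D3(BJ)/def2-SVP in the gas phase. With the other functionals set alongside, the same saddle point gives a barrier in electronic energy above the minimum at the reactant end of the path in the gas phase of 107.6 kcal/mol at B3LYP-D3(BJ)/def2-SVP, 103.7 kcal/mol at M06-2X/def2-TZVP and 102.6 kcal/mol at ωB97M-V/def2-TZVP. For the step as a whole the calculation gives a reaction energy of 75.6 kcal/mol in electronic energy between the minima at the two ends of the path at ωB97M-V/def2-TZVP//B3LYP-D3(BJ)/def2-SVP in the gas phase.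

That leaves the three guesses, taken one at a time. On the height of the climb, the blind forecast of 80.0 kcal/mol for the barrier in electronic energy above the minimum at the reactant end of the path at ωB97M-V/def2-TZVP//B3LYP-D3(BJ)/def2-SVP in the gas phase came out 22.6 kcal/mol too low. On the forming bond, the blind forecast of 1.90 Å for C2-C1 at the transition state came out exactly right, which counts as a hit. On where the saddle point lies along the path, the blind forecast that the transition state would be late does not hold: the transition state is early.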